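The structures as drawn, `c1ccc2c(nc(Nc3ccc(CN(CC)CC)c([c:1]3)OC[CH:9]=[CH2:3])n2Cc2ccc(C#N)cc2)c1>>c1c(ccc(C#N)c1)Cn1c2c(cccc2)nc1Nc1ccc(c2OC[C@@H:9]([c:1]21)[CH2:3])CN(CC)CC`, place the radical carbon C1 on a benzene ring between two substituted ring carbons: one bears the ether oxygen of the allyl group, and the other bears the nitrogen of the bridging amino group. C9 is the internal alkene carbon, joined to the methylene next to that oxygen, and C3 is the terminal alkene carbon. Reading from left to right, C9-C1 forms, C3-C9 becomes a single bond, and C3 carries the unpaired electron in the product. As drawn, the step is a five-membered ring closure by an aryl radical onto an allyl group.

The forecaster reasoned that an unpaired electron in an in-plane orbital would make the radical very reactive. It argued that trading a weaker pi bond for a strong carbon-carbon bond should give an early transition state with a long forming bond. The forecaster thought that the short tether would limit the entropy cost of freezing rotors. It expected the forming ring and an imperfect attack angle to impose some barrier, and it expected the lost rotational freedom to add to that barrier in free energy.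

The calculation returns C9-C1 measuring 2.35 Å at the transition state, with C3-C9 of length 1.34 Å at the saddle point. As for the forming bond, the guess of 2.30 Å for C9-C1 turned out 0.05 Å too short. Set beside these are a C3-C9 distance of 1.32 Å at the reactant end and a C3-C9 distance of 1.49 Å at the product end, alongside a C9-C1 distance of 1.52 Å at the path's end.

The energies come next. Values are gas-phase free energy (1 atm, 298 K, low modes treated after Grimme), counted from the reactant-side minimum. A neural network potential named OrbMol v2 produced geometries and energies. The step has a 3.8 kcal/mol barrier. The blind guess of 6.0 kcal/mol for the barrier proved 2.2 kcal/mol too high. The calculation assigns the step a -35.6 kcal/mol reaction energy, from the first minimum to the last. A single initial conformer stands behind the barrier. The potential aims to copy ωB97M-V with def2-TZVPD.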